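`CC(=O)OC[CH:9]=[C:1](C)C.FC(F)(F)[C:3](=[O:8])[O:4][OH:7]`

Two methyl groups sit on C1 of the alkene, and C9, at the other end of the double bond, carries a hydrogen and the methylene that leads to the ester group. On the peracid, O7 carries H7 and is joined to O4, which sits on C3. C3 also holds the carbonyl oxygen O8 and the trifluoromethyl group. The reaction as drawn is `CC(=O)OC[CH:9]=[C:1](C)C.FC(F)(F)[C:3](=[O:8])[O:4][OH:7]>>CC(=O)OC[C@@H:9]1[C:1](C)(C)[O:7]1.FC(F)(F)[C:3]([OH:8])=[O:4]`. The step drawn here, read from left to right, is an epoxidation of an alkene by a peracid (the Prilezhaev reaction).

The drawing fixes the bonds. C9-O7, C1-O7 and H7-O8 form, O7-H7 and O7-O4 break, C9-C1 and C3-O8 drop to single bonds, and O4-C3 gains double-bond character.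

The forecaster expected the methyl groups on C1 to lower the barrier. It expected the trifluoromethyl group to lower it as well. The forecaster reasoned that positive charge on the alkene would be best carried by C1. It expected O7 to lean toward C9, with C9-O7 closing ahead of C1-O7. The forecaster reasoned that a strongly exothermic step should have an early transition state. It also reasoned that H7 would move only once O7-O4 had essentially broken. That would make a path in two stages.

For the energies, what follows is electronic energy at B3LYP-D3(BJ)/def2-SVP in the gas phase, with each barrier counted from the complex of the two partners, wherever nothing else is named. Bond orders are Wiberg bond orders in the IAO basis and charges are IAO charges.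

Where does the transition state lie? The transition state is reached at 26% of the stretch of the path in which the bonds change. As for its position on the way, the blind forecast that the transition state would be early holds: early or late is judged here by the bond orders: on average the several forming and breaking bonds have come 21% of their way at the transition state (early under 40%, late over 60%), which makes it early; the place on the way, in per cent of the stretch, is a second measure.

How high is the climb to it? The calculation gives a 21.1 kcal/mol barrier in electronic energy above the complex of the two partners at ωB97M-V/def2-TZVP//B3LYP-D3(BJ)/def2-SVP in the gas phase. The climb along the path itself comes out as a 14.4 kcal/mol barrier in electronic energy above the complex of the two partners at B3LYP-D3(BJ)/def2-SVP in the gas phase. The blind forecast of 9.0 kcal/mol for the barrier in electronic energy above the complex of the two partners at B3LYP-D3(BJ)/def2-SVP in the gas phase proved 5.4 kcal/mol too low.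

O7-O4 is the bond to read at the next point. 49% into the stretch of the path in which the bonds change, the electronic energy at B3LYP-D3(BJ)/def2-SVP in the gas phase stands at 8.7 kcal/mol above the complex of the two partners; C9-O7 is 1.90 Å long (bond order 0.53), C1-O7 is 1.94 Å long (0.41), H7-O8 is 1.74 Å long (0.14), O7-H7 is 1.02 Å long (0.72), O7-O4 is 2.03 Å long (0.25).

In what sequence do the bonds at O7 change? Along the path O7-O4 changes before C1-O7. For the two bonds to the alkene carbons, C9-O7 is half changed at 44% of the stretch of the path in which the bonds change, and C1-O7 is half changed at 52% of that stretch. Concerning this pair, the blind forecast that C9-O7 would change before C1-O7 along the path has the numbers leaning its way: they put C9-O7 ahead, though not by enough on every measure for a firm call.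

How does H7 travel from O7 to O8? Along the path H7-O8 and O7-H7 change together. Along the path H7-O8 lags behind O7-O4. The blind forecast that the path would run in two stages does not hold: the path runs in one stage.

H7-O8 is the bond to read now. 100% into the stretch of the path in which the bonds change, the electronic energy at B3LYP-D3(BJ)/def2-SVP in the gas phase stands at 38.1 kcal/mol below the complex of the two partners; C9-O7 is 1.45 Å long (bond order 0.91), C1-O7 is 1.53 Å long (0.81), H7-O8 is 1.13 Å long (0.62), O7-H7 is 1.53 Å long (0.22), O7-O4 is 2.46 Å long (0.01). The point at 100% of that stretch is not the path's end: its energy stands 19.9 kcal/mol above the minimum at the product end of the path. The step has a -58.0 kcal/mol reaction energy in electronic energy between the minima at the two ends of the path at B3LYP-D3(BJ)/def2-SVP in the gas phase.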